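Look at the drawing before anything else: `N#CC/[CH:9]=[CH:7]\[CH2:5][O:2][C:4]#[N:6]>>N#CC[C@@H:9]([CH:7]=[CH2:5])[N:6]=[C:4]=[O:2]`. What sits on the reacting atoms? C5 is a methylene bound to O2, and O2 carries C4, which holds a triple bond to N6. At the other end, C9 bears a methylene with a cyano group on it. C7 stands between C5 and C9, with its double bond to C9.

What must change to reach the product? N6-C9 forms and O2-C5 breaks. C7-C9 drops to a single bond and C5-C7 rises to a double bond. C4-O2 rises to a double bond and N6-C4 drops to a double bond. At the transition state the reacting atoms form a ring of six atoms: O2, C4, N6, C9, C7 and C5. As drawn, from left to right, this step is a [3,3]-sigmatropic rearrangement of an allylic cyanate or thiocyanate to an isocyanate or isothiocyanate.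

What might you predict from the structures alone? The forecaster reasoned that the isocyanate forms readily. It expected an easy climb for that reason. It also reasoned that the isocyanate is strongly stabilized relative to the cyanate, so the step should run clearly downhill.

Now for the numbers, and first their convention: unless something else is named, barriers are counted from the reactant at its lowest located minimum and given in electronic energy, in the gas phase, at ωB97M-V/def2-TZVP//B3LYP-D3(BJ)/def2-SVP. For this saddle point you get a 19.3 kcal/mol barrier at ωB97M-V/def2-TZVP//B3LYP-D3(BJ)/def2-SVP in the gas phase, in electronic energy, above the reactant at its lowest located minimum. On that height, the blind forecast of 22.0 kcal/mol for the barrier in electronic energy above the reactant at its lowest located minimum at ωB97M-V/def2-TZVP//B3LYP-D3(BJ)/def2-SVP in the gas phase turned out 2.7 kcal/mol too high.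

Now walk through the kinds of energy. Next on the ladder comes a 17.9 kcal/mol barrier at ωB97M-V/def2-TZVP//B3LYP-D3(BJ)/def2-SVP in the gas phase, in electronic energy with zero-point energy, above the reactant at its lowest located minimum. The enthalpy of activation is the enthalpy of the saddle point minus that of the reactant, each being the electronic energy plus zero-point and thermal terms. Here you find a 17.6 kcal/mol barrier at ωB97M-V/def2-TZVP//B3LYP-D3(BJ)/def2-SVP in the gas phase, in enthalpy, above the reactant at its lowest located minimum. Free energy brings an 18.7 kcal/mol barrier at ωB97M-V/def2-TZVP//B3LYP-D3(BJ)/def2-SVP in the gas phase, in free energy (harmonic, 1 atm), above the reactant at its lowest located minimum. The treatment of the low modes gives an 18.3 kcal/mol barrier at ωB97M-V/def2-TZVP//B3LYP-D3(BJ)/def2-SVP in the gas phase, in free energy (low modes after Grimme, 1 atm), above the reactant at its lowest located minimum. And the standard state? There you read an 18.7 kcal/mol barrier at ωB97M-V/def2-TZVP//B3LYP-D3(BJ)/def2-SVP in the gas phase, in free energy (harmonic, 1 M), above the reactant at its lowest located minimum and an 18.3 kcal/mol barrier at ωB97M-V/def2-TZVP//B3LYP-D3(BJ)/def2-SVP in the gas phase, in free energy (low modes after Grimme, 1 M), above the reactant at its lowest located minimum.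

What happens if you change the method alone? Keeping the structures of the saddle point and of the minima on both sides as B3LYP-D3(BJ)/def2-SVP gave them, the barrier in electronic energy above the reactant at its lowest located minimum in the gas phase is 15.6 kcal/mol at B3LYP-D3(BJ)/def2-SVP, 14.1 kcal/mol at B3LYP-D3(BJ)/6-31G(d), 21.9 kcal/mol at ωB97X-D/def2-SVP and 19.3 kcal/mol at ωB97M-V/def2-TZVP. Now take two of these against the method that made the geometries. With B3LYP-D3(BJ)/def2-SVP as the reference, B3LYP-D3(BJ)/6-31G(d)//B3LYP-D3(BJ)/def2-SVP gives a barrier, counted from the reactant at its lowest located minimum, that is 1.5 kcal/mol lower, in electronic energy in the gas phase. The second comparison runs the same way: with B3LYP-D3(BJ)/def2-SVP as the reference, ωB97X-D/def2-SVP//B3LYP-D3(BJ)/def2-SVP gives a barrier, counted from the reactant at its lowest located minimum, that is 6.3 kcal/mol higher, in electronic energy in the gas phase.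

Two solvents remain, each with two continuum models. At B3LYP-D3(BJ)/def2-SVP, in electronic energy, a conductor-like polarizable continuum model of toluene in place of the gas phase lowers the barrier, counted from the reactant at its lowest located minimum, by 1.1 kcal/mol. Its partner model gives this: at B3LYP-D3(BJ)/def2-SVP, in electronic energy, the SMD (solvation model based on density) continuum model of toluene in place of the gas phase lowers the barrier, counted from the reactant at its lowest located minimum, by 1.3 kcal/mol. Then comes the second solvent: at B3LYP-D3(BJ)/def2-SVP, in electronic energy, a conductor-like polarizable continuum model of acetonitrile in place of the gas phase lowers the barrier, counted from the reactant at its lowest located minimum, by 2.1 kcal/mol. Its other model completes the set: at B3LYP-D3(BJ)/def2-SVP, in electronic energy, the SMD (solvation model based on density) continuum model of acetonitrile in place of the gas phase lowers the barrier, counted from the reactant at its lowest located minimum, by 2.5 kcal/mol.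

Where does the step lead? The path ends with a -26.7 kcal/mol reaction energy at ωB97M-V/def2-TZVP//B3LYP-D3(BJ)/def2-SVP in the gas phase, in electronic energy, between the minima at the two ends of the path. The calculation also has a -30.2 kcal/mol reaction energy at B3LYP-D3(BJ)/def2-SVP in the gas phase, in electronic energy, between the minima at the two ends of the path. The step also shows a -28.3 kcal/mol reaction energy at ωB97M-V/def2-TZVP//B3LYP-D3(BJ)/def2-SVP in the gas phase, in electronic energy, between the reactant and the product, each at its lowest located minimum. The blind forecast of -23.0 kcal/mol for the reaction energy in electronic energy between the reactant and the product, each at its lowest located minimum at ωB97M-V/def2-TZVP//B3LYP-D3(BJ)/def2-SVP in the gas phase turned out 5.3 kcal/mol too high.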